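The diene `CC/[CH:7]=[CH:2]/[CH:8]=[CH2:4]` carries an ethyl group on C7 at one terminus, and its other terminus, C4, is a bare methylene end. In the aldehyde `COC(=O)C[CH:9]=[O:1]`, C9 bears a methylene arm that ends in a methyl ester, and O1 is the carbonyl oxygen bonded to it. Two new bonds close a ring of six atoms, and the paths divide by which ends meet. The ortho paths form C7-C9 and C4-O1, as in `CC/[CH:7]=[CH:2]/[CH:8]=[CH2:4].COC(=O)C[CH:9]=[O:1]>>CC[C@H:7]1[CH:2]=[CH:8][CH2:4][O:1][C@@H:9]1CC(=O)OC`, and the two substituted ring carbons become neighbours. The meta paths form C4-C9 and C7-O1, as in `CC/[CH:7]=[CH:2]/[CH:8]=[CH2:4].COC(=O)C[CH:9]=[O:1]>>CC[C@@H:7]1[CH:2]=[CH:8][CH2:4][C@H:9](CC(=O)OC)[O:1]1`, and O1 stands between the two substituted ring carbons. On every path C2-C8 rises to a double bond, while C7-C2, C8-C4 and C9-O1 each drop to a single bond. Each regiochemistry comes in an endo and an exo form, and the four paths go by the names exo ortho, endo meta, endo ortho and exo meta. Within the ortho pair, `CC[C@H:7]1[CH:2]=[CH:8][CH2:4][O:1][C@@H:9]1CC(=O)OC` and `CC[C@@H:7]1[CH:2]=[CH:8][CH2:4][O:1][C@@H:9]1CC(=O)OC` differ as drawn in the configuration at C7. The meta pair, `CC[C@H:7]1[CH:2]=[CH:8][CH2:4][C@H:9](CC(=O)OC)[O:1]1` and `CC[C@@H:7]1[CH:2]=[CH:8][CH2:4][C@H:9](CC(=O)OC)[O:1]1`, differs at the same atom.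

The forecaster reasoned that C9 would be the electrophilic end of the carbonyl group and O1 the nucleophilic end. It reasoned that the ethyl group on C7 would raise the electron density and orbital coefficient at the remote terminus C4. Each meta path should therefore offer the best electronic match, with C4 bonding to C9 and O1 closing onto C7. The forecaster argued that the meta arrangement would keep the ethyl group and the ester-bearing arm from meeting during bond formation. The ortho paths should lie clearly above the meta paths, because they would pair O1 with the electron-rich C4 and force C7 and C9 into one bond. Within the meta pair the forecaster expected that endo would lie slightly below exo, because the ester group over the diene would gain weak contact. Within the ortho pair the forecaster expected that exo would lie below endo, because the endo approach would bring the arm against the ethyl group.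

The setting, unless another is named: electronic energy, ωB97M-V/def2-TZVP//B3LYP-D3(BJ)/def2-SVP, the gas phase, with a barrier measured from the separated molecules. The blind forecast that the barriers would rise in the order the endo meta path, the exo meta path, the exo ortho path and the endo ortho path holds as far as the calculation tells them apart: in rising order of the barrier in electronic energy above the separated molecules at ωB97M-V/def2-TZVP//B3LYP-D3(BJ)/def2-SVP in the gas phase: the exo meta path, 20.0 kcal/mol, and the endo meta path, 20.1 kcal/mol, about the same; the exo ortho path, 24.9 kcal/mol, and the endo ortho path, 25.2 kcal/mol, about the same.

These barriers belong to four saddle points, and at each of them the reacting atoms form a ring of six atoms. For the progress of the new bonds, the bond orders are of Wiberg's kind, in the IAO basis, at B3LYP-D3(BJ)/def2-SVP. The optimised structure has C7-C9 at 2.08 Å and C4-O1 at 2.00 Å at the transition state of the exo ortho path; on average the two forming bonds stand at 43% of their change in bond order. The saddle point shows C4-C9 at 2.00 Å and C7-O1 at 2.07 Å at the transition state of the endo meta path; on average the two forming bonds stand at 42% of their change in bond order. The calculation locates C7-C9 at 2.05 Å and C4-O1 at 2.01 Å at the transition state of the endo ortho path; on average the two forming bonds stand at 42% of their change in bond order. Next comes C4-C9 at 2.05 Å and C7-O1 at 2.10 Å at the transition state of the exo meta path; on average the two forming bonds stand at 40% of their change in bond order.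

Turning to the meta pair, the barrier in electronic energy above the separated molecules at ωB97M-V/def2-TZVP//B3LYP-D3(BJ)/def2-SVP in the gas phase of the exo meta path and that of the endo meta path lie 0.1 kcal/mol apart, which counts as about the same. The exo meta path and the endo meta path lie too close to name a winner. Across the two exo forms, the barrier in electronic energy above the separated molecules at ωB97M-V/def2-TZVP//B3LYP-D3(BJ)/def2-SVP in the gas phase of the exo ortho path lies 4.9 kcal/mol above that of the exo meta path. The series as a whole has a range of 5.2 kcal/mol between the lowest and the highest value of the barrier in electronic energy above the separated molecules at ωB97M-V/def2-TZVP//B3LYP-D3(BJ)/def2-SVP in the gas phase in the series.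

Where do the saddle points stand along the paths? The transition state is central in all four paths. How evenly do the two new bonds move on each path? The computed transition states stand in rising order of the synchronicity at the transition state: the exo meta path, 0.80, and the endo meta path, 0.81, about the same; the endo ortho path, 0.89, and the exo ortho path, 0.91, about the same. Bond by bond, at the transition state of the endo meta path, C7-O1 is less advanced than C4-C9.

The four ring products come next. The calculation sets them out in rising order of the reaction energy in electronic energy between the separate, relaxed molecules of the two sides at ωB97M-V/def2-TZVP//B3LYP-D3(BJ)/def2-SVP in the gas phase: the endo meta path, -31.4 kcal/mol, and the exo meta path, -31.2 kcal/mol, about the same; the exo ortho path, -27.0 kcal/mol, and the endo ortho path, -26.6 kcal/mol, about the same. Does the reaction energy go along with the barrier here?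

Among the four paths, in every pair that differs in both, the lower barrier in electronic energy above the separated molecules at ωB97M-V/def2-TZVP//B3LYP-D3(BJ)/def2-SVP in the gas phase goes with the lower reaction energy between the separate, relaxed molecules of the two sides.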